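I begin with the bonds in this reaction: `Fc1ccc(/[N:11]=[CH:5]/c2cccc(F)c2C(F)(F)F)cc1.C/[CH:8]=[CH:6]/[N:1]1CCC[C@H]1[C:10](=O)[OH:4]>>C[C@H:8]([C@@H:5](c1cccc(F)c1C(F)(F)F)[NH:11]c1ccc(F)cc1)/[CH:6]=[N+:1]1/CCC[C@H]1[C:10](=O)[O-:4]`. C5-C8 forms. N11-H4 forms. H4-O4 breaks. That makes two bonds formed and one broken. C6-C8 drops to a single bond. N1-C6 rises to a double bond. N11-C5 drops to a single bond. OrbMol v2, a neural network potential, gave the structures and energies.

I check the atoms next. In the substrate, C5 is bonded to N11. In the propanal proline enamine, C8 bears the methyl group and is bonded to C6, and C6 is bonded to N1. H4 sits on O4 in the reactant and on N11 in the product. In the product, N1 carries a formal positive charge and O4 a formal negative charge.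

As drawn, the step is an addition of a proline enamine to an imine.

Two questions remain open. How high is the saddle point of this step? How does that number change from one kind of energy to the next?

I fix the convention now: gas-phase electronic energy is meant, and barriers count from the separated molecules, save where noted.

So I write down the plain answer: this step has a barrier of 7.1 kcal/mol above the separated molecules, in electronic energy. Only one starting conformer was followed. One correction fitted to DFT is in the numbers, the saddle point lowered by three tenths of a kcal/mol.

Now I leave the bare electronic energy. Grimme's treatment of low modes gives each vibration an entropy between that of a harmonic oscillator and that of a free rotor, nearer the rotor the softer the vibration, while zero-point energy and enthalpy stay harmonic.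

Free energy (low modes after Grimme, 1 atm) in place of electronic energy raises the barrier, counted from the separated molecules, by 17.3 kcal/mol. I record the same saddle point as a barrier of 24.4 kcal/mol above the separated molecules, in free energy (Grimme, 1 atm).

I change the standard state next. Free energy (low modes after Grimme, 1 M) in place of electronic energy raises the barrier, counted from the separated molecules, by 15.4 kcal/mol. I record that as a barrier of 22.5 kcal/mol above the separated molecules, in free energy (Grimme, 1 M).

The step has a -0.3 kcal/mol reaction energy between the minima at the two ends of the path, in electronic energy. The potential was trained on ωB97M-V/def2-TZVPD.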